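How far apart do two kinds of calculation place the barrier of this step, does the step go with its class, and what is to be allowed for on a next step of that class? Reading `[H]/N=[C:4](\N)[O:8]O.C=[CH:1]C>>[H]/N=[C:4](\N)[C:1](=C)C.O[OH:8]` as drawn, C4 of the first molecule carries an imine nitrogen bearing one hydrogen, an amino nitrogen and O8, the inner oxygen of a hydroperoxy group, while C1 of the second molecule, propene, is the middle carbon of the alkene and carries a methyl group, the methylene end and H1. What changes in this step is this: a carbon-carbon bond forms, a hydrogen-oxygen bond forms, a carbon-hydrogen bond breaks and a carbon-oxygen bond breaks; the class of this step holds steps that start from two molecules, taken from a public data set and computed anew, that share one pattern of such changes with it. Of a structure only the changing bonds, and which of them have an atom in common, decide on membership; 10 non-hydrogen atoms is the largest member's size. Two molecules meet here and two leave. C4-O8 breaks and the hydroperoxy group parts from C4. C1-H1 breaks at the alkene carbon. C1-C4 forms between the two carbons, and H1-O8 forms between the hydrogen from the alkene and the inner oxygen. At the saddle point C1, C4, O8 and H1 form a ring of four atoms. C4 now bears C1 in place of O8, and O8 now bears the former H1 in place of C4: one product is an amidine carrying an isopropenyl group at C4, the other is hydrogen peroxide. The geometries come from B3LYP-D3(BJ)/def2-SVP; the barriers, electronic energies in the gas phase, count from the separated molecules. This step's barrier reads 76.1 kcal/mol at B3LYP-D3(BJ)/def2-SVP and 84.3 kcal/mol at ωB97M-V/def2-TZVP, a move by +8.2 kcal/mol. That move has a median of +6.3 kcal/mol in its class (72 steps computed alike) and runs from +4.5 kcal/mol to +8.4 kcal/mol in eight of ten: this step lies inside that span. For a next step of this class computed alike, add the class's median to its barrier at B3LYP-D3(BJ)/def2-SVP and allow 2.1 kcal/mol either way for the barrier at ωB97M-V/def2-TZVP: of the steps counted, eight of ten or more bear that out. Left as it stands, this step's 76.1 kcal/mol at B3LYP-D3(BJ)/def2-SVP lies 8.2 kcal/mol from its barrier at ωB97M-V/def2-TZVP; the class's median added gives a sum of 82.4 kcal/mol, 1.9 kcal/mol away: within the allowance. This step belongs to the 72 steps counted.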